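`C[Si](C)(C)O[C:7]1=[CH:2][S:3][C@H:4]1C`

S3-C4 is the bond that has to break in `C[Si](C)(C)O[C:7]1=[CH:2][S:3][C@H:4]1C>>C[Si](C)(C)O/[C:7](=[CH:4]\C)[CH:2]=[S:3]`. As drawn, it is the one bond that goes, and no link appears between atoms that start apart. C7-C4 rises to a double bond. S3-C2 rises to a double bond. C2-C7 drops to a single bond.

I read the reactant next. `C[C@@H:4]1[S:3][CH:2]=[C:7]1O[Si](C)(C)C` has a four-membered ring. Going round it I meet C7, C2, S3 and C4, and then I am back at C7. The double bond of the ring lies between C7 and C2, and S3 is bonded to C2 and C4. C4 and C7 are joined by a single bond. C7 carries the trimethylsilyloxy group through its oxygen. C4 carries the methyl group and one hydrogen, and it is a stereocentre. C2 carries one hydrogen. S3 carries nothing beyond its two ring bonds.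

Now the other side. `C/[CH:4]=[C:7](/[CH:2]=[S:3])O[Si](C)(C)C` is an open chain. It runs C4, C7, C2, S3, with a double bond, a single bond and a double bond in that order. The trimethylsilyloxy group stays on C7 and the methyl group stays on C4.

As drawn, from left to right, this step is a four-electron ring opening of a 2H-thiete.

What I have to settle is where the saddle point lies on the way, how high it stands, and how far S3-C4 has gone by then. I fix my terms. The charges are IAO charges and the bond orders are of Wiberg's kind, in the IAO basis. Unless something else is named, barriers are counted from the minimum at the reactant end of the path and given in electronic energy, in the gas phase, at B3LYP-D3(BJ)/def2-SVP. The path has a single stage.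

I start at the reactant end and keep my eye on S3-C4. 2% into the stretch of the path in which the bonds change, the electronic energy at B3LYP-D3(BJ)/def2-SVP in the gas phase stands at 9.5 kcal/mol above the minimum at the reactant end of the path; S3-C4 is 2.04 Å long (bond order 0.91).

Where does the transition state lie? The transition state comes at 53% of the stretch of the path in which the bonds change.

How high is the saddle point? The path carries a barrier of 22.9 kcal/mol at B3LYP-D3(BJ)/def2-SVP in the gas phase, in electronic energy, above the minimum at the reactant end of the path. Beside it stands a barrier of 29.1 kcal/mol at ωB97M-V/def2-TZVP//B3LYP-D3(BJ)/def2-SVP in the gas phase, in electronic energy, above the minimum at the reactant end of the path.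

How far has S3-C4 gone at the transition state? At the transition state the breaking bond stands at 47% of its change in bond order; under 40% counts as early and over 60% as late, so it is central; the per cent of the stretch measures something else, the place on the way.

Where on the stretch does S3-C4 stand midway through its change? S3-C4 has made half of its change by 55% of the stretch of the path in which the bonds change.

I look at S3-C4 again, on the product side of the saddle point. 76% into the stretch of the path in which the bonds change, the electronic energy at B3LYP-D3(BJ)/def2-SVP in the gas phase stands at 18.4 kcal/mol above the minimum at the reactant end of the path; S3-C4 is 2.67 Å long (bond order 0.28).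

Still, the point at 76% of that stretch is not the path's end: its energy stands 25.8 kcal/mol above the minimum at the product end of the path. The calculation gives a reaction energy of -7.4 kcal/mol at B3LYP-D3(BJ)/def2-SVP in the gas phase, in electronic energy, between the minima at the two ends of the path.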